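What barrier does the step below have in each of two calculations, where does it stand among the steps of its class, and what allowance does that give for a next step of the class? On the reacting atoms of `C/[C:4](=[CH:2]/[CH:8]=[N:6]/C(F)F)[O:9][SiH:7](C)C>>C[C:4](/[CH:2]=[CH:8]\[N:6](C(F)F)[SiH:7](C)C)=[O:9]` sit a dimethylsilyl group on O9, its Si7 carrying one hydrogen, and a difluoromethyl group on N6. The step drawn here, read from left to right, is a 1,5-shift of a silyl group from oxygen to nitrogen. The reactant holds an open chain of five atoms, O9, C4, C2, C8 and N6, with double bonds drawn at C2-C4 and N6-C8. C4 carries a methyl group, and C2 and C8 carry one hydrogen each. O9 and C8 stand cis across C2-C4, and the difluoromethyl group stands trans to C2 across N6-C8. O9-Si7 breaks and N6-Si7 forms. In the same step C2-C4 drops to a single bond, N6-C8 drops to a single bond, C4-O9 rises to a double bond and C8-C2 rises to a double bond. In the product, N6 bears the silyl group, the difluoromethyl group and C8, O9 is the oxygen of a ketone at C4, and C4 and N6 stand cis across C8-C2. The geometries come from B3LYP-D3(BJ)/def2-SVP; the barriers, electronic energies in the gas phase, count from the reactant at its lowest located minimum. The barrier of this step: 6.0 kcal/mol at M06-2X/def2-TZVP; 4.7 kcal/mol at ωB97M-V/def2-TZVP; the move, -1.3 kcal/mol. In its class, 64 steps computed alike, the same change comes to -1.2 kcal/mol in the median and to between -1.8 kcal/mol and -0.7 kcal/mol in eight of ten: this step lies inside that span. Take the barrier at M06-2X/def2-TZVP of a next step computed alike and add the median of its class; the barrier at ωB97M-V/def2-TZVP should lie within 0.6 kcal/mol of that: of the steps counted, eight of ten or more bear that out. Taken as it is, this step's barrier at M06-2X/def2-TZVP misses the one at ωB97M-V/def2-TZVP by 1.3 kcal/mol; the class's median added gives a sum of 4.8 kcal/mol, 0.1 kcal/mol away: within the allowance. This step is itself among the 64 steps counted.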